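In `C[C:2]#[N+:5][N-:7]/[C:8](C)=[N:4]/C1CC1>>C[c:2]1[n:5][n:7][c:8](C)[n:4]1C1CC1`, one methyl group sits on C2, a second methyl group sits on C8, and a cyclopropyl group sits on N4. The step drawn here, read from left to right, is a ring closure of an N-imidoyl nitrile imine to a 4H-1,2,4-triazole. In the reactant, the reacting atoms form an open chain in the order C2, N5, N7, C8, N4. C2 is triply bonded to N5, which carries a formal positive charge. Its neighbour N7 carries a formal negative charge and is singly bonded to C8, and C8 is doubly bonded to N4. N4 holds the cyclopropyl group through one carbon atom of that three-membered ring. The two chain ends, C2 and N4, share no bond on the reactant side. The product is an uncharged five-membered ring of three nitrogen atoms and two carbon atoms. The new bond is C2-N4, which closes the ring between the chain ends, and the drawing shows no bond that breaks. In a Kekulé form of the product, C2-N5 drops from a triple to a double bond, N7-C8 rises to a double bond, and C8-N4 drops to a single bond. N4 then has three single bonds: to C2, to C8 and to the cyclopropyl group. C2 and C8 each carry their methyl group as ring substituents, while N5 and N7 stand side by side in the ring and carry no substituent.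
Each reaction energy is taken between the reactant and the product, each at its lowest located minimum; both levels are run on one set of geometries, from B3LYP-D3(BJ)/def2-SVP; the energies are electronic, in the gas phase. At B3LYP-D3(BJ)/def2-SVP this step's reaction energy is -54.8 kcal/mol; at B3LYP-D3(BJ)/def2-TZVP it is -53.7 kcal/mol; that is a shift of +1.1 kcal/mol. Over 33 counted steps of this class, the shift has a median of +1.2 kcal/mol, eight of ten from +1.0 kcal/mol to +2.2 kcal/mol; this step is among those counted and lies inside that span. Given a further step of the class, the reaction energy at B3LYP-D3(BJ)/def2-TZVP is estimated as the one at B3LYP-D3(BJ)/def2-SVP plus 1.2 kcal/mol, allowing 1.0 kcal/mol (how far the span above reaches from its median); such a margin covers the move from one level to the other and says nothing of the error left at the second. On this step: -54.8 kcal/mol plus 1.2 kcal/mol gives -53.6 kcal/mol, where B3LYP-D3(BJ)/def2-TZVP gives -53.7 kcal/mol, 0.1 kcal/mol away, inside the margin. This step's reaction energy is better taken from ωB97M-V/def2-TZVP, which on the same geometries gives -62.4 kcal/mol.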